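Read the groups around the reacting atoms off this drawing: `[CH2:2]=[CH:7]COc1c(CCCN(C)C)cc(c[c:1]1)C(=O)Nc1ccc(-c2ccncc2)cc1>>[CH:7]1COc2[c:1](cc(cc2CCCN(C)C)C(=O)Nc2ccc(-c3ccncc3)cc2)[CH2:2]1`. What sits on C1? It carries no substituent: C1 is a carbon of the benzene ring with an open valence. One ring neighbour of C1 bears an oxygen, and that oxygen holds a methylene group bonded to C7. C7 is doubly bonded to C2, a terminal methylene carbon. The other ring neighbour of C1 bears a hydrogen, and the amide group stands on the next ring carbon round. The dimethylaminopropyl chain stands on the ring carbon beside the one bearing oxygen.

Which bonds change, then? C2-C1 forms, and C2-C7 becomes single. In the product, the open valence sits on C7. In kind, the step is a closure of a six-membered ring by an aryl radical at an allyl group.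

Now you need the geometry. How close are C1 and C2 at the saddle, and how far has C2-C7 stretched there? The computation gives C2-C1 measuring 2.30 Å in the transition state, beside C2-C7 of length 1.34 Å in the transition state. Compare C2-C7 measuring 1.32 Å at the path's reactant end with C2-C7 at 1.48 Å in the path's last minimum. The ring bond between C1 and C2 shows C2-C1 of length 1.51 Å at the product end.

What about the energies? For these, the scale is gas-phase free energy (298 K and 1 atm, low modes treated after Grimme), from the minimum at the start of the path. The origin of the coordinates and energies is a neural network potential named OrbMol v2. How high is the climb? This step has an 8.0 kcal/mol barrier. And the balance of the whole step? You get a reaction energy of -37.5 kcal/mol, from the first minimum to the last. The path was followed from one starting conformer. The potential mimics ωB97M-V in def2-TZVPD.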